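Here is the step as drawn, and you begin with the groups on the reacting atoms: `[CH2:4]=[N+:7]=[N-:1].COC[CH:9]=[S:5]>>COC[C@@H:9]1[N:1]=[N:7][CH2:4][S:5]1`. As drawn, from left to right, this step is a 1,3-dipolar cycloaddition of a diazo compound to a thiocarbonyl group. What do you see on the left? First comes diazomethane: C4 is a methylene end with two hydrogens, bonded to N7, which carries the formal plus charge, and N7 is bonded to N1, which carries the formal minus charge. Its partner is a thioaldehyde. What sits on C9? One hydrogen and a methoxymethyl group, and S5 is doubly bonded to C9. And on the right? You have one molecule with no formal charges, a five-membered ring running C9, N1, N7, C4, S5 and back to C9, with the methoxymethyl group on C9, which is a stereocentre as drawn. Which bonds are new? C4-S5 and N1-C9. What is gone? The double bonds C4-N7 and S5-C9: each drops to a single bond.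

A reaction energy is the difference between the separate, relaxed molecules of the two sides; both levels are run on one set of geometries, from B3LYP-D3(BJ)/def2-SVP; the comparison is of electronic energies in the gas phase. From M06-2X/def2-TZVP to ωB97M-V/def2-TZVP this step's reaction energy goes from -37.5 kcal/mol to -40.0 kcal/mol: the reaction energy shifts by -2.5 kcal/mol. For this class (71 counted steps), the shift has a median of -3.3 kcal/mol, eight of ten from -4.0 kcal/mol to -2.6 kcal/mol; this step is among those counted and lies over that span. For a further step of this class, its reaction energy at M06-2X/def2-TZVP less 3.3 kcal/mol stands for the one at ωB97M-V/def2-TZVP, allowing 0.7 kcal/mol, that span's farthest reach from its median; the margin tells how well the one level can stand in for the other in this class, not how accurate either is. This step by the rule: -37.5 kcal/mol less 3.3 kcal/mol comes to -40.8 kcal/mol, where ωB97M-V/def2-TZVP gives -40.0 kcal/mol; the difference, 0.8 kcal/mol, is outside the margin.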